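`O=[c:8]1[o:4][n:6][c:2](-[c:1]2ccco2)[o:9]1>>O=[C:8]=[O:4].c1co[c:1]([N:6]=[C:2]=[O:9])c1`

`COc1cc[c:1](-[c:2]2[n:6][o:4][c:8](=O)[o:9]2)cc1>>COc1cc[c:1]([N:6]=[C:2]=[O:9])cc1.O=[C:8]=[O:4]`

The two reactions drawn here belong to one class: read from left to right, each is a loss of carbon dioxide from a dioxazolone to an isocyanate (the Lossen type).

Common to the 2-furyl member and the 4-methoxyphenyl member is a five-membered dioxazolone ring. Its atoms run C2, N6, O4, C8, O9 and back to C2; N6 is double-bonded to C2, and C8 carries a carbonyl oxygen outside the ring. The same bonds change in both reactions: C1-N6 forms, while C1-C2, N6-O4 and C8-O9 break. C2-O9 rises to a double bond, and so does O4-C8. The one group that differs is the substituent on C2, a 2-furyl group in one member and a 4-methoxyphenyl group in the other. Each is attached through its ring carbon C1, which is itself a reacting atom: it loses its bond to C2 and gains one to N6. The changed group therefore sits directly on the reacting atoms. In the 2-furyl group, C1 stands next to the ring oxygen; in the 4-methoxyphenyl group, the methoxy group stands on the ring carbon opposite C1. The products are carbon dioxide, built from C8, O4 and the carbonyl oxygen, and an isocyanate, in which N6 joins C1 to C2 and C2 carries O9.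

Two barriers that lie 1.0 kcal/mol or less apart count as too close to call; the numbers compared are electronic energies in the gas phase; the energies at both levels rest on the geometries optimised at B3LYP-D3(BJ)/def2-SVP; the zero of both barriers is the reactant at its lowest located minimum.

The barriers at B3LYP/def2-SVP are 40.5 kcal/mol for the 2-furyl member and 41.8 kcal/mol for the 4-methoxyphenyl member, a gap of 1.3 kcal/mol with the 2-furyl member as the lower.

At B3LYP-D3(BJ)/def2-SVP one finds a barrier of 40.3 kcal/mol for the 2-furyl member and of 41.5 kcal/mol for the 4-methoxyphenyl member; between the two lies a gap of 1.2 kcal/mol, the 2-furyl member being the lower.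

Between B3LYP/def2-SVP and B3LYP-D3(BJ)/def2-SVP the two barriers move by -0.2 kcal/mol (the 2-furyl member) and -0.3 kcal/mol (the 4-methoxyphenyl member); taken as the 4-methoxyphenyl member's barrier less the 2-furyl member's, the gap is +1.3 kcal/mol at B3LYP/def2-SVP and +1.2 kcal/mol at B3LYP-D3(BJ)/def2-SVP, a move of 0.1 kcal/mol.

With 269 pairs of 190 reactions of this class counted, a single barrier moves by a median of 0.3 kcal/mol, the gap of a pair by a median of 0.1 kcal/mol, signs left aside; eight of ten gaps stay within 0.2 kcal/mol; the order that is called at B3LYP/def2-SVP, in 61 pairs, stands at B3LYP-D3(BJ)/def2-SVP in 48, is turned round in none and is too close to call in 13; this pair is one of those counted.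

Should a further pair of this class come up, the gap at B3LYP-D3(BJ)/def2-SVP is usually found within 0.2 kcal/mol of the gap at B3LYP/def2-SVP; the barriers themselves move at least twice as far: 0.3 kcal/mol in the median against 0.1 kcal/mol; these numbers leave aside how near either level comes to the truth.

With 0.1 kcal/mol, the move of this pair's gap lies within the allowance of 0.2 kcal/mol; the 2-furyl member has the lower barrier at B3LYP/def2-SVP and at B3LYP-D3(BJ)/def2-SVP alike: the order holds.

How often such an estimate holds was counted on some computed cases of the class; for further cases it may hold less often.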